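I start with the drawing. One partner is `[CH:4]#[N+:8][NH-:2]`, a chain of three atoms. C4 carries one hydrogen and is triple-bonded to N8. N8 has the formal plus charge. N2 carries one hydrogen and the formal minus charge. The other partner is `Fc1cc(F)cc(C[C:1]#[CH:7])c1`. C7 is the terminal carbon of the triple bond and carries one hydrogen. C1 is the inner carbon of that bond. It carries a methylene link to a ring with two fluorine atoms. So the two ends of the triple bond differ, and the two ends of the chain differ too.

C4 and N2 must each find a carbon of the triple bond. I see two ways to do that. One way is `[CH:4]#[N+:8][NH-:2].Fc1cc(F)cc(C[C:1]#[CH:7])c1>>Fc1cc(F)cc(C[c:1]2[nH:2][n:8][cH:4][cH:7]2)c1`. Here C4-C7 forms and N2-C1 forms. I call this the substituted carbon at nitrogen path. The other way is `[CH:4]#[N+:8][NH-:2].Fc1cc(F)cc(C[C:1]#[CH:7])c1>>Fc1cc(F)cc(C[c:1]2[cH:4][n:8][nH:2][cH:7]2)c1`. Here C4-C1 forms and N2-C7 forms. I call this the substituted carbon at carbon path. Both paths end in a ring of five atoms: N2, N8, C4, C7 and C1. Only the way the chain is turned over the triple bond differs.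

Which way round? The forecaster reasoned that the difluorobenzyl group on C1 would polarise the triple bond slightly. It thought that C7 would carry the larger share of the occupied pi density and that C1 would take more of the empty orbital. The forecaster judged that N2 would bear the larger occupied lobe and that C4 would be the electrophilic end. It reasoned that matching large lobes would pair N2 with C1 and C4 with C7. The forecaster argued that the hydrogen on C4 would come close to the difluorobenzyl group on the other path. The forecaster expected that the substituted carbon at nitrogen path would lie below the other by a definite gap.

Unless something else is named, an energy here is an electronic energy at ωB97M-V/def2-TZVP on geometries from B3LYP-D3(BJ)/def2-SVP in the gas phase and a barrier is counted from the separated molecules. The blind forecast that the substituted carbon at nitrogen path would have the lower barrier holds: the barrier in electronic energy above the separated molecules at ωB97M-V/def2-TZVP//B3LYP-D3(BJ)/def2-SVP in the gas phase on the substituted carbon at nitrogen path, 7.6 kcal/mol, is lower than that on the substituted carbon at carbon path, 8.7 kcal/mol. On the size of the separation, the blind forecast of 1.7 kcal/mol for the gap by which the substituted carbon at nitrogen path would lie below the other, both barriers taken in electronic energy above the separated molecules at ωB97M-V/def2-TZVP//B3LYP-D3(BJ)/def2-SVP in the gas phase, came out 0.6 kcal/mol too large, which counts as a hit.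

Now I walk to each saddle point. Five reacting atoms make up the ring there on both paths. I take the substituted carbon at nitrogen path and look at its two new bonds. The optimised structure has C4-C7 at 2.30 Å and N2-C1 at 2.45 Å at the transition state of the substituted carbon at nitrogen path. Distances alone leave me short of a measure of progress, so I want bond orders. Bond orders are Wiberg bond orders in the IAO basis, at B3LYP-D3(BJ)/def2-SVP. On average the two forming bonds stand at 16% of their change in bond order at the transition state of the substituted carbon at nitrogen path. C4-C7 and N2-C1 are about equally far along at the transition state of the substituted carbon at nitrogen path.

I turn to the substituted carbon at carbon path and ask the same two questions. Its saddle point has C4-C1 at 2.32 Å and N2-C7 at 2.38 Å at the transition state of the substituted carbon at carbon path. On average the two forming bonds stand at 17% of their change in bond order. C4-C1 and N2-C7 are about equally far along at the transition state of the substituted carbon at carbon path.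

Time to commit to a verdict. The substituted carbon at nitrogen path is favoured over the substituted carbon at carbon path, of the paths computed. In the calculation, the barrier in electronic energy above the separated molecules at ωB97M-V/def2-TZVP//B3LYP-D3(BJ)/def2-SVP in the gas phase of the substituted carbon at carbon path lies 1.1 kcal/mol above that of the substituted carbon at nitrogen path.

What sets the two saddle points apart? I begin with progress along the forming bonds. The mean share of their change in bond order that the two forming bonds have made at the transition state of the substituted carbon at nitrogen path, 16%, and that at the transition state of the substituted carbon at carbon path, 17%, are about the same. Next I ask how evenly each pair of bonds is made. The synchronicity at the transition state of the substituted carbon at nitrogen path, 0.88, is smaller than that at the transition state of the substituted carbon at carbon path, 0.97. And where do the saddle points stand on their paths? The transition state is early in both paths.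

I still owe the far end of each path. What do the two products come to? The reaction energy in electronic energy between the separate, relaxed molecules of the two sides at ωB97M-V/def2-TZVP//B3LYP-D3(BJ)/def2-SVP in the gas phase on the substituted carbon at nitrogen path, -111.8 kcal/mol, is lower than that on the substituted carbon at carbon path, -110.3 kcal/mol.

One question remains. How does the pair of barriers look at the level that built the geometries? The barrier in electronic energy above the separated molecules at B3LYP-D3(BJ)/def2-SVP in the gas phase on the substituted carbon at nitrogen path, 4.3 kcal/mol, is lower than that on the substituted carbon at carbon path, 5.8 kcal/mol.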